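What could the forecaster see? It had the structures and the bonds that change. It had no energy and no length from the calculation. I begin where it began, with the drawing: `O/N=C(\Nc1ccc(F)c(Br)c1)c1nonc1[S@@:4]([CH2:7][CH:5]=[CH2:1])=[O:3]>>c1cc(N/C(c2nonc2[S:4][O:3][CH2:1][CH:5]=[CH2:7])=N\O)cc(Br)c1F`.

The reaction is a [2,3]-sigmatropic shift of an allyl sulfoxide.

I read the labels one by one. In the reactant, S4 carries O3, the five-membered ring and the allyl group, which is joined through C7. The ring holds two nitrogens and one oxygen. Its neighbouring carbon bears a side chain with an oxime and an aryl amine, and the aryl ring has fluorine and bromine on it. C1-O3 forms. C7-S4 breaks. C5-C7 turns into a double bond. C1-C5 drops to a single bond. S4-O3 drops to a single bond. In the product, O3 bridges S4 and C1. That much is certain from the drawing.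

Now the forecaster's reasoning, barrier first. The forecaster reasoned that the carbon-sulfur bond would be weak and that this would make the shift easy. It expected charges to separate only slightly. It expected the allyl fragment to stay delocalized. The oxadiazole ring on sulfur should withdraw density and lower the barrier slightly. A contact from the side chain to the sulfinyl oxygen might raise the barrier a little, and that contact would offset part of the ring's effect.

Then the geometry. The forecaster judged that the product would be less stable. The transition state should then lie late. It expected substantial cleavage of C7-S4 and real progress in C1-O3. Sulfur's large radius should stretch C7-S4 further. The forecaster pictured C1-O3 as long but well engaged.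

I turn to the calculation, and I need an energy. For the energies, the scale is gas-phase electronic energy, from the minimum at the start of the path. The geometries and energies rest on the neural network potential OrbMol v2.

The reactant faces a 21.5 kcal/mol barrier. The blind guess of 19.0 kcal/mol for the barrier turned out 2.5 kcal/mol too low. The path began from one initial conformer.

Next I look at the saddle point itself. For the bonds, bond orders are of Wiberg's kind, taken from GFN2-xTB. The two drawn bonds show a C1-O3 bond order of 0.31 in the transition structure and a C7-S4 bond order of 0.38. Within the allyl unit I find a C5-C7 bond order of 1.47 and a C1-C5 bond order of 1.48. The sulfur-oxygen link has an S4-O3 bond order of 1.64.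

Now the distances, one bond at a time. The reactant has C7-S4 at 1.83 Å at the start of the path. The saddle point has C7-S4 measuring 2.39 Å at the saddle. The guess of 2.35 Å for C7-S4 proved 0.04 Å too short.

On the new bond, the product has C1-O3 of length 1.45 Å at the end of the path. The saddle point shows a C1-O3 length of 2.05 Å at the saddle. The guess of 2.10 Å for C1-O3 lay 0.05 Å too long. The potential mimics ωB97M-V with def2-TZVPD. One shift fitted to DFT on like steps lowered the energy of the saddle point by three tenths of a kcal/mol.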